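Three bonds are at stake in `C[C:3](C)=[O+:5][O-:4].Fc1ccccc1CC[SH:9]>>C[C:3](C)([O:5][OH:4])[S:9]CCc1ccccc1F`: C3-S9 and O4-H9 must form, and S9-H9 must break. The step drawn here, read from left to right, is an addition of the S-H bond of a single thiol molecule across a carbonyl oxide, computed in the gas phase. Take nothing on trust beyond the drawing, and read that with care. In the carbonyl oxide `C[C:3](C)=[O+:5][O-:4]`, C3 carries two methyl groups and a double bond to O5. O5 bears the formal positive charge, and O4, joined to O5, bears the formal negative one. In the thiol `Fc1ccccc1CC[SH:9]`, S9 holds H9 and a two-carbon chain, and that chain ends in a benzene ring with one fluorine on it. The drawn product `C[C:3](C)([O:5][OH:4])[S:9]CCc1ccccc1F` has S9 on C3 and the former H9 on O4, and both formal charges are gone. C3-O5 drops to a single bond in that drawing. So sulfur ends up on carbon, and H9 changes its owner from S9 to O4.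

Any claim about the path needs its terms stated. Unless something else is named, an energy here is an electronic energy at B3LYP-D3(BJ)/def2-SVP in the gas phase and a barrier is counted from the complex of the two partners. Bond orders are Wiberg bond orders in the IAO basis and charges are IAO charges. The path has a single stage.

Where, then, does the transition state lie? The transition state lies at 31% of the stretch of the path in which the bonds change. How high is it? The climb comes out as a barrier that comes to 2.8 kcal/mol above the complex of the two partners, in electronic energy at B3LYP-D3(BJ)/def2-SVP in the gas phase. Beside it stands a barrier that comes to 5.0 kcal/mol above the complex of the two partners, in electronic energy at ωB97M-V/def2-TZVP//B3LYP-D3(BJ)/def2-SVP in the gas phase. And how far have C3-S9, O4-H9 and S9-H9 come there in bond order? At the transition state the three forming and breaking bonds stand, on average, at 22% of their change in bond order; under 40% counts as early and over 60% as late, so it is early; the per cent of the stretch measures something else, the place on the way.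

Do O4-H9 and S9-H9 stand level at that saddle, or has one of them run ahead? At the transition state, O4-H9 and S9-H9 are about equally far along. Does that pairing last along the whole path, or is it confined to the saddle? Along the path O4-H9 and S9-H9 change together. Where do the two reach their midpoint? O4-H9 has made half of its change by 41% of the stretch of the path in which the bonds change, and S9-H9 has made half of its change by 41% of that stretch. And C3-S9? C3-S9 has made half of its change by 43% of that stretch.

Now look at H9 itself: which atom holds it at the next point we inspect? Once 49% of the stretch of the path in which the bonds change lies behind, the electronic energy at B3LYP-D3(BJ)/def2-SVP in the gas phase has come to 6.8 kcal/mol below the complex of the two partners; C3-S9 measures 2.50 Å (bond order 0.59), O4-H9 measures 1.03 Å (0.66), S9-H9 measures 1.91 Å (0.24). Then the test of C3-S9: how short has it become at the last point we inspect? Once 99% of that stretch lies behind, the energy has come to -27.1 kcal/mol; C3-S9 measures 1.97 Å (bond order 0.89), O4-H9 measures 0.99 Å (0.78), S9-H9 measures 2.19 Å (0.10). At 99% of that stretch the path is not yet at its end: the energy there lies 3.7 kcal/mol above the minimum at the product end of the path. The calculation gives a reaction energy of -30.8 kcal/mol between the minima at the two ends of the path, in electronic energy at B3LYP-D3(BJ)/def2-SVP in the gas phase.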